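The question is how high the barrier of the step `O(CC(F)(F)F)[C@@:5]([O-:9])([NH2+:10]CCC)C[C@H]1C[C@H](O)[C@H]([C@@H](c2ccc(cc2)OC)N1)C.[nH:7]1[c:2](cccc1)=[O:4]>>C([C@H]1C[C@@H]([C@@H](C)[C@H](N1)c1ccc(OC)cc1)O)[C@:5](OCC(F)(F)F)([OH:9])[NH:10]CCC.c1ccc[c:2]([OH:4])[n:7]1` is and what its transition state looks like.

The forecaster could see the structures, which bonds change and what was asked; it could see no number of the calculation. The step is a proton relay via 2-pyridone that turns a zwitterionic tetrahedral adduct into the neutral form.

The structures show this much. C5 is a tetrahedral carbon that bears O9, N10, a trifluoroethoxy group and a methylene group linked to a six-membered ring with one nitrogen. N10 bears H10 and a formal positive charge, and O9 bears a formal negative charge. The pyridone is a six-membered ring in which N7 bears H7 and sits next to C2, and C2 bears O4. Two bonds form, O9-H7 and H10-O4, and two break, N10-H10 and N7-H7. In the product, O9 bears the former H7, O4 bears the former H10, and neither molecule carries a formal charge.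

The forecaster judged the charge-separated reactant to be very high in energy. It reasoned that collapsing this charge separation should release a great deal of energy. The forecaster concluded that the barrier should be low. The forecaster expected H7 to move first because it judged O9 to be by far the strongest base present. O9-H7 should then be nearly formed at the transition state. The forecaster reasoned that O4 would be a weak base until the pyridone gained anionic character from the loss of H7. H10 should therefore sit partway across, with H10-O4 long.

A neural network potential named OrbMol v2 gave both geometries and energies. Barriers count from the minimum on the reactant side, in gas-phase free energy (1 atm, 298 K, Grimme's treatment of low modes), unless said otherwise; in that minimum the molecules lie together as one complex.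

The step as a whole comes with a reaction energy of -3.1 kcal/mol, from start to end of the path, with the products still together as one complex. For the climb, the calculation yields a 1.3 kcal/mol barrier. The blind guess of 3.0 kcal/mol for the barrier was 1.7 kcal/mol too high. The barrier rests on one starting conformer.

Now the geometry. The reactant has N10-H10 of length 1.05 Å in the path's first minimum and an N7-H7 distance of 1.05 Å at the start of the path. The product has O9-H7 of length 0.99 Å at the end of the path and an H10-O4 distance of 0.99 Å at the product end of the path.

The Wiberg bond orders come from GFN2-xTB. The saddle point carries an N10-H10 bond order of 0.67 at the saddle and an N7-H7 bond order of 0.35. The bonds that form come with an O9-H7 bond order of 0.51 and an H10-O4 bond order of 0.22. The carbon-oxygen bonds show a C5-O9 bond order of 1.12 and an O4-C2 bond order of 1.37.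

In the lengths of this one structure, N10-H10 at the saddle, 1.12 Å, is shorter than N7-H7, 1.36 Å. At O9, the computed structure shows O9-H7 at 1.14 Å in the transition state. The guess of 1.08 Å for O9-H7 proved 0.06 Å too short. At O4, the computed geometry has H10-O4 of length 1.46 Å in the transition state. The forecast of 1.40 Å for H10-O4 ended up 0.06 Å too short. The potential was built to copy ωB97M-V in def2-TZVPD. To match DFT on steps of this kind, the energy of the saddle point was lowered by three tenths of a kcal/mol.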